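`C[C:8](C)=[S+:6][O-:4].CC[C:5](C(=O)OC)=[CH2:7]>>CC[C@@:5]1(C(=O)OC)[C:8](C)(C)[S:6][O:4][CH2:7]1`

`C[C:8](C)=[S+:6][O-:4].COC(=O)[C:5](OC(C)=O)=[CH2:7]>>COC(=O)[C@:5]1(OC(C)=O)[C:8](C)(C)[S:6][O:4][CH2:7]1`

As drawn, from left to right, either reaction is a 1,3-dipolar cycloaddition of a sulfine (a thiocarbonyl oxide) to an alkene.

Both reactions start from the same sulfine. Its sulfur, S6, carries a positive charge and is bonded to O4, which carries a negative charge, and to C8, which bears two methyl groups; C8-S6 is drawn as a double bond. The alkene partner is in both cases a methyl ester with a terminal double bond, C5-C7: C7 is a plain methylene end, and C5 carries the methoxycarbonyl group.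

The bond changes are drawn alike in the two reactions. Two bonds form: C8-C5 and O4-C7. C8-S6 drops to a single bond, and C5-C7 drops to a single bond.

The one group that is changed stands directly on C5, an atom that takes on a new bond. The ethyl member has an ethyl group there, joined through carbon; the acetoxy member has an acetoxy group, joined through its oxygen. The rest of the two alkenes is identical.

Each product is a saturated five-membered ring that runs from C5 through C8, S6, O4 and C7 back to C5, with sulfur and oxygen bonded to each other. In that ring, C5 bears no hydrogen: it holds the methoxycarbonyl group and the ethyl or acetoxy group.

The zero of both barriers is the separated molecules; two barriers that lie 1.0 kcal/mol or less apart count as too close to call; the barriers are told at B3LYP-D3(BJ)/def2-SVP, in the gas phase, all of them; the geometries come from B3LYP-D3(BJ)/def2-SVP for both kinds of energy, the harmonic frequencies from the same level; zero-point-corrected means that the zero-point energy of the harmonic vibrations is added to the electronic energy.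

The ethyl member comes to a barrier of 8.3 kcal/mol in electronic energy, the acetoxy member to one of 7.5 kcal/mol; the gap, 0.8 kcal/mol, is too close to call.

In the zero-point-corrected energy the calculation gives 9.8 kcal/mol for the ethyl member and 8.7 kcal/mol for the acetoxy member: the two lie 1.1 kcal/mol apart, and the acetoxy member has the lower barrier.

The ethyl member's barrier moves by +1.5 kcal/mol from electronic energy to the zero-point-corrected energy, the acetoxy member's by +1.2 kcal/mol; taken as the acetoxy member's barrier less the ethyl member's, the gap is -0.8 kcal/mol in electronic energy and -1.1 kcal/mol in the zero-point-corrected energy, a move of 0.3 kcal/mol.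

Taking the counted pairs of the class together, 436 pairs of 356 reactions, the same change of the kind of energy moves a barrier by 1.5 kcal/mol in the median and a pair's gap by 0.1 kcal/mol, sizes without sign; eight of ten gaps move by 0.3 kcal/mol or less; of the 297 pairs whose gap is called in electronic energy, the order is kept in the zero-point-corrected energy by 288, turned round by none and too close to call for 9; this pair is among those counted.

As for a further pair of this class, the gap in electronic energy carries over to the zero-point-corrected energy as it is, within 0.3 kcal/mol in eight cases of ten; the barriers themselves move at least twice as far: 1.5 kcal/mol in the median against 0.1 kcal/mol; none of these numbers says how accurate the harmonic treatment is.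

This pair's gap moves by 0.3 kcal/mol, within the 0.3 kcal/mol that eight of ten keep; in electronic energy the two are too close to call; in the zero-point-corrected energy the acetoxy member has the lower barrier.

How often such an estimate holds was counted on some computed cases of the class; for further cases it may hold less often.

A basis as small as def2-SVP describes oxidised sulfur poorly. The electronic barriers are better taken from ωB97M-V/def2-TZVP, which on the same geometries gives 20.3 kcal/mol for the ethyl member and 19.3 kcal/mol for the acetoxy member.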